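Notes to self on one step. Groups at the reacting atoms, read off `[CH:3]#[N+:4][CH2-:7].C/[CH:1]=[CH:9]/C(F)(F)F>>C[C@H:1]1[CH2:7][N:4]=[CH:3][C@@H:9]1C(F)(F)F`: C9 carries the trifluoromethyl group and one hydrogen, C1 carries a methyl group and one hydrogen, C3 carries one hydrogen, and C7 carries two hydrogens. The step drawn here, read from left to right, is a 1,3-dipolar cycloaddition of a nitrile ylide to an alkene. The ylide `[CH:3]#[N+:4][CH2-:7]` is a chain of three heavy atoms: C3 is triply bonded to N4, and N4 is singly bonded to C7. N4 bears the formal positive charge and C7 the formal negative charge, so the drawing puts opposite charges on neighbouring atoms. The alkene `C/[CH:1]=[CH:9]/C(F)(F)F` has its carbon-carbon double bond between C1 and C9, with the methyl and trifluoromethyl groups drawn on opposite sides of it. It carries no formal charge. The three fluorines all stand on the carbon attached to C9, and that carbon is not one of the reacting atoms. Two bonds form, each joining one end of the ylide to one end of the alkene. C3-C9 forms, which links the ylide carbon with one hydrogen to the alkene carbon with the trifluoromethyl group. C7-C1 forms, which links the methylene end to the alkene carbon with the methyl group. C9-C1 drops to a single bond. Nothing leaves: the product `C[C@H:1]1[CH2:7][N:4]=[CH:3][C@@H:9]1C(F)(F)F` holds every atom of both molecules. What is new in it is a five-membered ring closed by C3-C9 and C7-C1, with a carbon-nitrogen double bond at N4 and no formal charges. C1 and C9 are now stereocentres, bearing the methyl and the trifluoromethyl group. Both barriers are electronic energies in the gas phase, counted from the separated molecules, on geometries from B3LYP-D3(BJ)/def2-SVP. This step's barrier is 5.6 kcal/mol at M06-2X/def2-TZVP and 5.7 kcal/mol at ωB97M-V/def2-TZVP: it moves by +0.1 kcal/mol. Of its class 104 steps are computed alike: for them that move has a median of -0.2 kcal/mol, and eight of ten lie between -0.5 kcal/mol and +0.1 kcal/mol: this step lies at the upper edge of that span. Between M06-2X/def2-TZVP and ωB97M-V/def2-TZVP the class's median move is small, -0.2 kcal/mol: on a next step of this class computed alike it is the allowance that counts: 0.3 kcal/mol around the barrier at M06-2X/def2-TZVP with the median added, as in eight of ten or more of these steps. For this step too the sum came within the allowance: 5.4 kcal/mol, 0.3 kcal/mol from its barrier at ωB97M-V/def2-TZVP; with nothing added the two barriers lie 0.1 kcal/mol apart; this step is itself among the 104 steps counted.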